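Student: In `C[C:7](C)=[CH:1]N.C[CH2:6][O:9]N>>C[C:7](C)([O:9]N)[C@H:1](N)[CH2:6]C`, with C6-C1 and O9-C7 to make and C6-O9 to break, how far does the barrier depend on the kind of calculation, and what do I allow for on a next step?

Tutor: The steps of one class all share one pattern of changing bonds between the same elements; in this step a carbon-carbon bond forms, a carbon-oxygen bond forms, a carbon-oxygen bond breaks and a carbon-carbon double bond becomes a single bond; the members are steps that start from two molecules, taken from a public data set and computed anew. Membership goes by the changing bonds and by which of them share an atom, not by what else the molecules bear; the largest member has 10 non-hydrogen atoms. Let us take the two molecules in turn. One is an alkene with its double bond between C7 and C1: C7 bears two methyl groups, and C1 bears one hydrogen and an amino group. In the other, C6 is a methylene carbon that bears a methyl group and is bonded to O9, and O9 bears an amino group. Each end of the alkene receives one of the two atoms of the bond that is lost. C6-O9 breaks, C6-C1 forms, O9-C7 forms, and C7-C1 drops to a single bond. At the saddle point, the reacting atoms C1, C6, O9 and C7 form a ring of four atoms. In the product, C1 bears a hydrogen, an amino group and an ethyl group, and it is a stereocentre. C7 now bears an oxygen, O9, that carries the amino group. Geometries from B3LYP-D3(BJ)/def2-SVP; on them electronic energies in the gas phase, barriers from the separated molecules. The barrier of this step: 83.4 kcal/mol at M06-2X/def2-TZVP; 80.2 kcal/mol at ωB97M-V/def2-TZVP; the move, -3.2 kcal/mol. For that change the class's median is -2.8 kcal/mol over 179 steps computed alike; eight of ten lie between -4.1 kcal/mol and -1.7 kcal/mol; this step lies inside that span. What carries over to a next step computed alike is the barrier at M06-2X/def2-TZVP plus the class's median, with an allowance of 1.3 kcal/mol, as an estimate of the barrier at ωB97M-V/def2-TZVP: it held in eight of ten or more of these steps. This step's own two misses: 3.2 kcal/mol with nothing added, 0.4 kcal/mol with the median added (80.6 kcal/mol against 80.2 kcal/mol); the second is within the allowance. This step is itself among the 179 steps counted.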